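Which bonds does the step `c1ccc([C:9](c2ccccn2)=[CH:5][CH2:4][N:2]=[N+:6]=[N-:1])nc1>>c1ccc([C:9](c2ccccn2)([N:1]=[N+:6]=[N-:2])[CH:5]=[CH2:4])nc1` make and break, and what stands at its reacting atoms?

N1-C9 has to be made and N2-C4 has to be broken. The step drawn here, read from left to right, is a [3,3]-sigmatropic shift of an allylic azide (Winstein rearrangement).

The reactant is built on a chain of three carbons, C4, C5 and C9, with an azide group on one end and two pyridine rings on the other. C4 is a methylene carbon: it carries two hydrogens and N2 of the azide group. C5 carries one hydrogen and is joined to C9 by the double bond C5-C9. C9 carries no hydrogen. Besides C5 it bears the two pyridine rings, each a six-membered ring joined to C9 through the ring carbon next to the ring nitrogen. The azide group is a row of three nitrogens, N2, N6 and N1, in that order, with N2 on carbon and N1 at the open end. The positive formal charge stands on N6 and the negative formal charge on N1.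

The product is an isomer of the reactant. N1 is now the nitrogen on carbon, and N2 is the open end of the azide group, with the negative formal charge. N1-C9 forms, and C9 bears four groups: N1, C5 and the two pyridine rings. N2-C4 is lost, which leaves C4 as a methylene end. C4-C5 rises to a double bond and C5-C9 drops to a single bond, giving a vinyl group, C5 and C4, on C9.

A reaction energy is the difference between the reactant and the product, each at its lowest located minimum; the comparison is of electronic energies in the gas phase; both levels are run on one set of geometries, from B3LYP-D3(BJ)/def2-SVP. This step's reaction energy is 5.7 kcal/mol at B3LYP-D3(BJ)/def2-SVP and 3.0 kcal/mol at ωB97M-V/def2-TZVP, a shift of -2.7 kcal/mol. For this class (108 counted steps), the median shift is -1.6 kcal/mol, with eight of ten between -2.5 kcal/mol and -0.5 kcal/mol; among those counted, this step lies under that span. With a further step of this class in hand, its reaction energy at B3LYP-D3(BJ)/def2-SVP less 1.6 kcal/mol stands for the one at ωB97M-V/def2-TZVP, give or take 1.1 kcal/mol (how far the span above reaches from its median); that margin is on the change of level alone. Worked on this step, 5.7 kcal/mol less 1.6 kcal/mol makes 4.1 kcal/mol; the calculation at ωB97M-V/def2-TZVP has 3.0 kcal/mol; the difference, 1.1 kcal/mol, is inside the margin; since the margin is the span's longer side, a step beyond the end nearer the median can still lie inside it.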